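Notes to self on the methyl shift `[H]/[N:3]=[N+:9](\[O-])[CH3:6]>>O=[N:9][NH:3][CH3:6]`. What the forecaster could see: the two drawn structures, the list of changing bonds, the level and the medium. What it could not see: any energy, any length, any bond order from the calculation.

The structures as drawn. In the reactant `[H]/[N:3]=[N+:9](/[CH3:6])[O-]` the methyl carbon C6 is bonded to N9, the nitrogen with the formal positive charge and the oxide oxygen, and N9 is doubly bonded to N3, which carries a hydrogen. In the product `[CH3:6][NH:3][N:9]=O` the methyl group is bonded to N3, the nitrogen-nitrogen bond is drawn single, and the oxygen is doubly bonded to N9. C6-N3 forms and C6-N9 breaks. The reacting atoms C6, N3 and N9 make a ring of three atoms at the transition state.

Now the forecast. The forecaster pictured a bridged transition state, with the carbon expected to be roughly equidistant from both nitrogens. It reasoned that a saturated carbon shifting between neighbouring atoms would be bound by two long, partial bonds. The forecaster thought the oxide lone pair could help N9 give up the carbon, and it thought the pi density of the nitrogen-nitrogen double bond could bind the carbon at N3. The forecaster argued that a three-centred arrangement for an alkyl group with no conjugating substituent should be poorly stabilised, so it expected a high barrier. The forecaster judged that the product should lie below the reactant, and it expected the breaking bond to be a little shorter than the forming one at the transition state. Its guess for the position was a central transition state.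

Next, what the calculation gives, geometry before energy. The saddle point shows 2.05 Å for C6-N3 and 1.96 Å for C6-N9 at the transition state. A word on definitions: the charges are IAO charges and the bond orders are of Wiberg's kind, in the IAO basis, at B3LYP-D3(BJ)/def2-SVP on the data set's geometries. With that, the calculation gives a C6-N3 bond order of 0.39 at the transition state and a C6-N9 bond order of 0.40. On how far each bond has come: C6-N3 has made 38% of its change in bond order, and C6-N9 has made 58% of its change in bond order. On the average: the two forming and breaking bonds have made 48% of their change in bond order on average. The calculation also gives a synchronicity of 0.79 at the transition state. The charges on the three ring atoms come out as C6 with a charge of -0.25 e at the transition state, N3 with a charge of -0.33 e and N9 with a charge of 0.22 e.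

For the energies I need the convention: the level is B3LYP-D3/TZVP in the gas phase and the energies are given in electronic energy, unless something else is named; a barrier is counted from the reactant as the data set optimised it on its own. The RGD1 data set gives the energies, at B3LYP-D3/TZVP; ours, on the set's geometries, are the bond orders and charges, at B3LYP-D3(BJ)/def2-SVP; the set assigned the saddle point to this reaction with a trained classifier, and it reports no path followed from it at a DFT level. For the forward direction the calculation gives a barrier of 64.6 kcal/mol in electronic energy at B3LYP-D3/TZVP in the gas phase (above the reactant as the data set optimised it on its own). For the two sides it gives a reaction energy in electronic energy at B3LYP-D3/TZVP in the gas phase (between the molecules of the two sides, each as the data set optimised it on its own) that comes to -5.8 kcal/mol. For the back reaction it gives a 70.4 kcal/mol reverse barrier in electronic energy at B3LYP-D3/TZVP in the gas phase (above the product as the data set optimised it on its own).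

Verdicts, item by item. On the forming bond: the blind forecast of 2.00 Å for C6-N3 at the transition state came out 0.05 Å too short, which counts as a hit. On the breaking bond: the forecast of 1.92 Å for C6-N9 came out 0.04 Å too short, which counts as a hit. On the position of the transition state: the blind forecast that the transition state would be central holds: the transition state is central. On the barrier: the blind forecast of 52.0 kcal/mol for the barrier in electronic energy at B3LYP-D3/TZVP in the gas phase (above the reactant as the data set optimised it on its own) came out 12.6 kcal/mol too low.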